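`Br[C:1]#[N+:9][O-:8].COB(OC)[C:4]#[CH:2]`

I have to make two bonds, C1-C2 and O8-C4, and the step is `Br[C:1]#[N+:9][O-:8].COB(OC)[C:4]#[CH:2]>>COB(OC)[c:4]1[o:8][n:9][c:1](Br)[cH:2]1`. Nothing is drawn as broken.

I read the left side. The one partner is `[O-:8][N+:9]#[C:1]Br`. C1 carries the bromine and a triple bond to N9. N9 carries O8. The formal charges are plus on N9 and minus on O8. The other partner is `[CH:2]#[C:4]B(OC)OC`. C4 carries the boron with its two methoxy groups. C2 carries the hydrogen. C4 and C2 share a triple bond.

Now the right side. The product is `COB(OC)[c:4]1[cH:2][c:1](Br)[n:9][o:8]1`. It has a five-membered ring. Going round it, I read C4, O8, N9, C1, C2. C1 keeps the bromine. C4 keeps the boron. C2 keeps its hydrogen. So the bromine-bearing carbon ends up joined to the hydrogen-bearing carbon, and the oxygen ends up on the boron-bearing carbon. C1-N9 and C2-C4 are triple bonds on the left and ring bonds on the right. N9-O8 stays in the ring as well. Those are the drawn facts, and I commit to them.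

The step drawn here, read from left to right, is a 1,3-dipolar cycloaddition of a nitrile oxide to an alkyne.

Two things are open for me: where the transition state lies, and how the two new bonds share out their change. I will walk the path to answer both.

I fix the terms now. Unless something else is named, an energy here is an electronic energy at B3LYP-D3(BJ)/def2-SVP in the gas phase and a barrier is counted from the complex of the two partners. Bond orders are Wiberg bond orders in the IAO basis.

I look at C1-C2 and O8-C4. Once 3% of the stretch of the path in which the bonds change lies behind, the electronic energy at B3LYP-D3(BJ)/def2-SVP in the gas phase has come to 8.2 kcal/mol above the complex of the two partners; C1-C2 measures 2.47 Å (bond order 0.09), O8-C4 measures 2.68 Å (0.05).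

Where does the transition state lie? The transition state is reached at 18% of the stretch of the path in which the bonds change.

How high is that saddle point? The calculation gives a barrier of 10.6 kcal/mol at B3LYP-D3(BJ)/def2-SVP in the gas phase, in electronic energy, above the complex of the two partners. Beside it stands a barrier of 14.0 kcal/mol at ωB97M-V/def2-TZVP//B3LYP-D3(BJ)/def2-SVP in the gas phase, in electronic energy, above the complex of the two partners.

Do C1-C2 and O8-C4 change together, or one after the other? Along the path O8-C4 lags behind C1-C2. C1-C2 has made half of its change by 38% of the stretch of the path in which the bonds change; O8-C4 has made half of its change by 60% of that stretch. The path runs in one stage.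

I turn to C1-C2 and O8-C4 once more. Once 97% of the stretch of the path in which the bonds change lies behind, the electronic energy at B3LYP-D3(BJ)/def2-SVP in the gas phase has come to 61.6 kcal/mol below the complex of the two partners; C1-C2 measures 1.46 Å (bond order 1.19), O8-C4 measures 1.50 Å (1.01).

The path goes on beyond the point at 97% of that stretch: the energy there is still 16.7 kcal/mol above the minimum at the product end of the path. The full step carries a -78.3 kcal/mol reaction energy at B3LYP-D3(BJ)/def2-SVP in the gas phase, in electronic energy, between the minima at the two ends of the path.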